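In `O=[C:8]=[CH:1]Br.CCO[CH:4]=[CH2:9]>>CCO[C@H:4]1[C:8](=O)[C@@H:1](Br)[CH2:9]1` the bonds to be made are C1-C9 and C8-C4, and the bonds to be cut back from double to single are C1-C8 and C4-C9. As drawn, from left to right, this step is a [2+2] cycloaddition of a ketene with an alkene to a cyclobutanone.

On the left stand two small molecules. The ketene `O=[C:8]=[CH:1]Br` is bromoketene: a chain of oxygen, C8 and C1, with a double bond on each side of C8. C8 carries nothing else. C1 carries the bromine and one hydrogen. The alkene `[CH2:9]=[CH:4]OCC` is ethyl vinyl ether, and its double bond runs between C4 and C9. C4 carries one hydrogen and the ethoxy group, joined through the ether oxygen. C9 is a plain methylene end with two hydrogens.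

Which end goes to which? The drawing answers that. The carbonyl carbon C8 takes C4, the carbon bearing the ethoxy group, and C1, the carbon bearing the bromine, takes C9, the methylene end. Neither the ketene oxygen nor the ether oxygen takes part in a new bond.

The product `CCO[C@@H:4]1[CH2:9][C@H:1](Br)[C:8]1=O` is a cyclobutanone, with one four-membered ring and no other. Walk round that ring and you meet C4, C8, C1 and C9, then C4 again. C8 keeps its double bond to oxygen and is now the ring ketone, with C1 on one side and C4 on the other. So the bromine and the ethoxy group stand on the two carbons flanking the carbonyl, across the ring from each other. C9 stays a methylene, now between C1 and C4. C1 keeps its hydrogen, C4 keeps its hydrogen, and the drawing gives each of these two carbons a defined configuration.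

C1-C8 drops to a single bond. C4-C9 drops to a single bond. None of the drawn bonds comes apart altogether, and the bromine and the ethoxy group stay where they are. Four carbons, then, do all the work: C1, C4, C8 and C9. How far have C1-C9 and C8-C4 come at the saddle point, and where does that stand among the steps of this class?

At B3LYP-D3(BJ)/def2-SVP in the gas phase: electronic energies, counted from the complex of the two partners; a bond's progress is the share made of its change in Wiberg bond order between the path's two ends. The step has a barrier of 26.8 kcal/mol and a reaction energy of -22.1 kcal/mol. At the saddle point C1-C9 measures 2.40 Å (bond order 0.32) and C8-C4 measures 1.77 Å (bond order 0.58). There the two forming bonds have come 48% of their way on the mean; in its class, 53 steps computed alike, the median is 41% and eight of ten lie between 26% and 49%: this step lies at the upper edge of that span. Halved at the median of their reaction energies, -28.4 kcal/mol, these steps show a median of 30% at the saddle points of the more downhill half and of 47% in the other half: in this class the bonds have come less far at the saddle points of the more downhill steps; this step is of the less downhill half. Three classes, computed alike and ordered by their median reaction energies, each with that median and, behind it, the median of how far the bonds have come at its saddle points: a 1,3-dipolar cycloaddition of a sulfine (a thiocarbonyl oxide) to an alkyne, 405 steps: -57.5 kcal/mol, 30%; this step's class, 53 steps: -28.4 kcal/mol, 41%; a 1,5-electrocyclisation of a vinyldiazo compound to a 3H-pyrazole, 58 steps: -2.4 kcal/mol, 41%. Over the steps of this step's class the bond in C1-C9's place is the further along at the saddle point in 0 of every 100, the one in C8-C4's place in 100; in 0 the two are level or no call can be made; in this step C8-C4 is the further along. At the more reliable ωB97M-V/def2-TZVP the median reaction energy for the 1,3-dipolar cycloaddition of a sulfine to an alkyne would be about -50 kcal/mol in place of -57.5 kcal/mol. At ωB97M-V/def2-TZVP the median reaction energy for the 1,5-electrocyclisation of a vinyldiazo compound to a 3H-pyrazole would be about -9 kcal/mol in place of -2.4 kcal/mol.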